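Bonds to make and break in `[CH3:3][OH:8].COc1ccc([C@@H](C)[CH:9]=[O:2])cc1>>[CH2:3]=[O:8].COc1ccc([C@@H](C)[CH2:9][OH:2])cc1`: H3-C9 and H8-O2 form, H3-C3 and O8-H8 break. Alongside them, C3-O8 rises to a double bond and C9-O2 drops to a single bond.

Read the two sides as a swap. The alcohol `[CH3:3][OH:8]` has one carbon, C3, with three hydrogens, and one oxygen, O8, with one hydrogen; H3 is one of the three on C3, and H8 is the one on O8. It hands over both and comes out as `[CH2:3]=[O:8]`, where C3 keeps two hydrogens and carries a double bond to O8. The other molecule, `COc1ccc([C@@H](C)[CH:9]=[O:2])cc1`, is an aldehyde: C9 bears one hydrogen and a double bond to O2. It takes up the former H3 on C9 and the former H8 on O2 and comes out as the primary alcohol `COc1ccc([C@@H](C)[CH2:9][OH:2])cc1`. So C9 ends with two hydrogens, and O2 ends as a hydroxyl oxygen. Each hydrogen stays on its kind of atom: H3 goes carbon to carbon, H8 oxygen to oxygen. The count balances: two bonds to hydrogen break, two bonds to hydrogen form, one carbon-oxygen double bond is made and one is given up.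

What stays out of it? C9 is bonded to a stereocentre. That stereocentre carries a methyl group, a hydrogen and a benzene ring, and the ring has a methoxy group para to it. These groups are the same on both sides as drawn, and the stereocentre keeps its drawn configuration.

All of the changes belong to the same step, with one saddle point between the pair of reactants and the pair of products. How high is that saddle point?

Each number in a solvent rests on single points at the gas-phase geometries, in electronic energy at B3LYP-D3(BJ)/def2-SVP, and is set against the gas phase; the barrier is counted from the complex of the two partners; up to 0.5 kcal/mol counts as about the same. For this exchange of H3 and H8 the calculation gives a barrier of 33.5 kcal/mol in the gas phase. In acetonitrile the conductor-like model lowers the barrier by 0.9 kcal/mol and SMD lowers it by 1.4 kcal/mol. In toluene the conductor-like model lowers the barrier by 0.5 kcal/mol and SMD lowers it by 0.7 kcal/mol: the first counts as about the same as in the gas phase. Between the two solvents in the conductor-like model the barrier differs by 0.4 kcal/mol, which counts as about the same. The charges are IAO charges. The named atoms are the two hydrogens H3 and H8, C3 and O8 of the alcohol, and C9 and O2 of the aldehyde; at them H3-C9 and H8-O2 form, H3-C3 and O8-H8 break, C3-O8 rises to a double bond and C9-O2 drops to a single bond. The named atoms bear 0.29 e less charge, whatever its sign, at the transition state than at the reactant end of the path. Take 100 steps computed alike whose named atoms bear over 0.10 e less charge, signs aside, at the transition state: acetonitrile in the conductor-like model lowers the barrier in 31 of them, leaves it about the same in 35 and raises it in 34; this step is among the 31 with the lower barrier; in SMD acetonitrile lowers this step's barrier.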